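Student: In this fragmentation, which bonds change, how far has each come at the saddle point, and how high is the barrier?

Tutor: Read the drawing of the reactant, `C[CH2:3][C:1](O)(O)[CH:7]=O`. C1 bears two hydroxyl groups and is bonded both to C3 and to the aldehyde carbon C7. C3 carries a methyl group and the hydrogen H3. The products are `C[CH:3]=[C:1](O)O` and `O=[CH2:7]`. Comparing the two sides, C3-H3 breaks, C1-C7 breaks, and C7-H3 forms, while C1-C3 rises to a double bond. The reacting atoms C3, C1, C7 and H3 form a ring of four atoms at the transition state.

What would one say from the structures alone? The forecaster reasoned that the lone pairs of the two hydroxyl groups would support the developing double bond, and that this should make the carbon-carbon cleavage easy. It therefore expected the bond from C1 to C7 to be stretched toward cleavage at the saddle point. The forecaster pictured the hydrogen roughly in the middle of its transfer, and it judged the breaking carbon-carbon bond to be the further along of the two. For the barrier, the forecaster argued that a tight four-centre hydrogen transfer should be costly, and that breaking a strong carbon-carbon bond would add to the cost.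

The energies are electronic energies at B3LYP-D3/TZVP in the gas phase, each side as the set optimised it, each molecule on its own: the energies and the saddle point come from the RGD1 data set, which assigned the saddle point to this reaction with a trained classifier and reports no path followed from it at a DFT level. Ours are the bond orders (Wiberg, IAO basis) and the IAO charges, at B3LYP-D3(BJ)/def2-SVP on the set's geometries.

Now the geometry. The optimised saddle point has 1.22 Å for C7-H3 and 1.67 Å for C3-H3 and 1.65 Å for C1-C7 at the transition state. For the new bond to hydrogen, the forecast of 1.45 Å for C7-H3 came out 0.23 Å too long. Turning to the carbon-carbon distance, the forecast of 2.15 Å for C1-C7 came out 0.50 Å too long.

How far has each bond come? In terms of bond order, C3-H3 stands at 76% of its change in bond order, and C7-H3 stands at 70% of its change in bond order. The carbon-carbon bond is a different matter: C1-C7 stands at 22% of its change in bond order. The bond order of C1-C7 at the transition state, 0.71, is larger than that of C3-H3, 0.23. The blind forecast that C1-C7 would be further along than C7-H3 at the transition state does not hold: at the transition state, C7-H3 is further along than C1-C7; by the shares of their change, 70% for C7-H3 and 22% for C1-C7. The fourth changing bond appears as C1-C3 with a bond order of 1.05. Is the saddle point nearer to one side? On average the three forming and breaking bonds stand at 56% of their change in bond order, and the transition state is central.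

Only now the energies. The calculation finds a barrier of 66.5 kcal/mol above the reactant. On that height, the blind forecast of 56.0 kcal/mol for the barrier came out 10.5 kcal/mol too low. Setting the two sides against each other yields a reaction energy of 28.4 kcal/mol. For the way back, formaldehyde and the enediol face a reverse barrier of 38.1 kcal/mol above the separate products.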